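The groups on the reacting atoms can be read straight from the drawing of `CC[N:4](/[CH:9]=[N:1]/C(F)(F)F)[C:3](C)=O>>CC/[N:4]=[CH:9]/[N:1](C(F)(F)F)[C:3](C)=O`. N4 of the reactant carries three substituents: an ethyl group, an acetyl group bound through its carbonyl carbon C3, and C9. C9 bears one hydrogen and is joined to N4 by a single bond and to N1 by a double bond. N1 carries a trifluoromethyl group as its other substituent. The step drawn here, read from left to right, is a 1,3-shift of an acyl group between the two nitrogens of an amidine. The acyl group in question is the acetyl group on N4, in which C3 bears a methyl group and a carbonyl oxygen. C3-N4 breaks, and in the same step C3-N1 forms, joining the acetyl carbon to the nitrogen that bears the trifluoromethyl group. N4-C9 rises to a double bond, and C9-N1 drops to a single bond. The product has three substituents on N1, namely the acetyl group, the trifluoromethyl group and C9, and N4 bears the ethyl group and the new double bond to C9. Harmonic frequencies, geometries and energies all come from B3LYP-D3(BJ)/def2-SVP; an ideal gas, 1 atm, 298.15 K; both barriers are heights above the reactant at its lowest located minimum; throughout this class one molecule passes through the saddle point. To reach a free energy of activation the electronic barrier is corrected for zero-point energy, for thermal enthalpy and, through minus the temperature times its change, for entropy. This step's correction, -2.2 kcal/mol, is the barrier in free energy, 39.7 kcal/mol, less the electronic barrier, 41.9 kcal/mol. By itself the entropy term is -0.1 kcal/mol: on one molecule's way to the saddle point, translation and nearly all rotation stay as they were. With 86 of the class's steps counted the median correction is -1.4 kcal/mol; four in five range from -2.3 kcal/mol to -0.7 kcal/mol; the step told here lies inside that range. Taking 1.4 kcal/mol off the electronic barrier of each of these steps gave the one in free energy to within 0.9 kcal/mol in at least four cases in five: the margin to keep. Applied here the rule yields 40.5 kcal/mol, the calculation 39.7 kcal/mol; that leaves 0.8 kcal/mol, which is inside the margin.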